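Reading the groups off `CO[C@H:3]1[C:6](=O)[CH:4]=[C:1]1OC(C)(C)C>>CO/[CH:3]=[C:1](/OC(C)(C)C)[CH:4]=[C:6]=O`: C3 carries a methoxy group and one hydrogen, C1 carries a tert-butoxy group, C4 carries one hydrogen, and C6 is a carbonyl carbon with nothing on it but its oxygen. So the reactant is a cyclobutenone, a four-membered carbocycle. Walk round it: C6 stands between C3 and C4, C4 is double-bonded to C1, and C1 closes back onto C3. That puts the tert-butoxy group on an alkene carbon and the methoxy group on the saturated carbon right next to it, which is also next to the carbonyl. C3 is the only saturated ring carbon and the only stereocentre as drawn.

Now the product side. The ring is gone: C3 and C6 share no bond there. C6-C3 breaks. C6-C4 rises to a double bond, so C6 ends up as the central carbon of a ketene, doubly bonded to C4 and to its oxygen. C1-C3 rises to a double bond, and C4-C1 drops to a single bond. Bookkeeping for my notes: one bond breaks, none forms, and the other three change order. The product is an open chain running C3, C1, C4, C6, with the oxygen at the end. The methoxy group stays on C3 and the tert-butoxy group stays on C1, so both alkoxy groups now stand on one alkene. As drawn, the methoxy group is cis to the ketene arm and trans to the tert-butoxy group. C3 has become a vinyl carbon, so the stereocentre is gone.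

Energies are electronic, at B3LYP-D3(BJ)/def2-SVP; the barrier is counted from the minimum at the reactant end of the path; each number in a solvent rests on single points at the gas-phase geometries and is set against the gas phase; 0.5 kcal/mol or less counts as about the same. For this ring opening the calculation gives a barrier of 31.8 kcal/mol in the gas phase. Acetonitrile raises the barrier by 2.4 kcal/mol in the conductor-like model and raises it by 2.8 kcal/mol in SMD. Toluene raises the barrier by 1.3 kcal/mol in the conductor-like model and raises it by 1.8 kcal/mol in SMD. In the conductor-like model the barrier comes out 1.1 kcal/mol higher in acetonitrile than in toluene. Charges are IAO charges. The labelled atoms are the ring carbons of the reactant as drawn, C1, C3, C4 and C6, and the bonds that change at them are C6-C3, which breaks, C6-C4 and C1-C3, which rise to double bonds, and C4-C1, which drops to a single bond. The labelled atoms bear 0.15 e more charge, whatever its sign, at the transition state than at the reactant end of the path. In every 100 steps computed alike whose labelled atoms bear over 0.10 e more charge, signs aside, at the transition state, acetonitrile in the conductor-like model lowers the barrier in 64, raises it in 16 and leaves it about the same in 20: this step belongs to the 16 with the higher barrier; in SMD acetonitrile raises this step's barrier.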